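Let us begin with what the forecaster could see: the drawn structures and the bonds that change. It could see no number from the calculation. We put the same reaction on the board: `C(/[CH:1]=[CH:6]/c1cc(=O)c(O)co1)(=O)OCCOCCOC.[CH:9]1=[CH:4]C[CH:2]=[CH:3]1.c1ccccc1Nc1c(c(c1=O)=O)Nc1ccccc1>>[CH:9]1=[CH:3][C@@H:2]2C[C@H:4]1[C@H:1](C(=O)OCCOCCOC)[C@H:6]2c1cc(c(co1)O)=O.c1(Nc2c(c(c2Nc2ccccc2)=O)=O)ccccc1`.

Read left to right, the step is a Diels-Alder reaction of an unsaturated carbonyl compound with a thiourea or squaramide beside it.

Let us read the drawing slowly. In the substrate, C1 and C6 are the two alkene carbons. C1 carries the ester group, and C6 carries a six-membered oxygen ring with a carbonyl and a hydroxyl group. In the cyclopentadiene, C2=C3 and C9=C4 are the two double bonds, joined through C3-C9. Two bonds form, C6-C2 and C1-C4. C1-C6 becomes a single bond, as do C2-C3 and C9-C4, while C3-C9 becomes a double bond. The diphenylsquaramide is drawn unchanged on both sides.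

Now we stand where the forecaster stood. The forecaster pictured the diphenylsquaramide as holding the substrate through a carbonyl oxygen. It reasoned that this contact should lower the acceptor orbital of the alkene. The forecaster thought that an alkene flanked by two acceptors should be a fairly good dienophile, and that the cyclopentadiene should be a reactive diene. It also reasoned that the partners should be well bound to each other in the gas phase, and that counting from that bound state should make the barrier look larger. The forecaster concluded that the second acceptor and the squaramide's help should trim the barrier.

For the transition state, the forecaster reasoned that the ring carbonyl should be the stronger partner for the squaramide. It argued that the activated ring should make C1 the more electrophilic alkene carbon despite the ester. It expected negative charge to build up at C6. It therefore expected C1-C4 to be the shorter forming bond and C6-C2 the longer one.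

Now we turn to the calculation.

The neural network potential OrbMol v2 produced the energies and coordinates. The potential mimics ωB97M-V in def2-TZVPD. Energies and geometries both carry a correction from a small network trained on similar steps at the potential's target DFT level.

Numbers mean gas-phase electronic energy, counted from the path's first minimum; at the start of the path the molecules lie together as one complex.

How high is the climb? The calculation puts it at an activation barrier of 16.3 kcal/mol. The blind forecast of 14.0 kcal/mol for the barrier ended up 2.3 kcal/mol too low. A single arrangement and conformer of the partners was followed, and a lower one is not ruled out.

The overall step comes with an energy change of -24.5 kcal/mol from start to end of the path, with the products still together as one complex.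

Next we look at the bonds themselves. GFN2-xTB provided the bond orders, of Wiberg's kind. The alkene of the substrate shows a C1-C6 bond order of 1.40 at the transition state. The diene carbons show a C2-C3 bond order of 1.43, a C3-C9 bond order of 1.41 and a C9-C4 bond order of 1.46. The two new bonds carry a C6-C2 bond order of 0.35 and a C1-C4 bond order of 0.29.

For reference, the product has C6-C2 measuring 1.57 Å at the product end and a C1-C4 distance of 1.57 Å at the product end.

Let us finish with the distances at the transition state. The bond to the ring-bearing carbon shows C6-C2 measuring 2.16 Å at the saddle. The guess of 2.36 Å for C6-C2 turned out 0.20 Å too long. On the ester side, the optimised structure shows C1-C4 of length 2.24 Å in the transition structure. The guess of 2.13 Å for C1-C4 came out 0.11 Å too short. Not drawn is a hydrogen bond at all three points, from a hydrogen on nitrogen of the diphenylsquaramide to a carbonyl oxygen. The carbonyl group on the alkene lies under the diene (endo), and the other approach is not told here.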